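The amine-borane `[BH3-:4][NH2+:5]C1CC1` carries a cyclopropyl group on N5; N5 is bonded to B4 and holds H5, while B4 holds H4. The imines `[CH2:9]=[N:7]c1cccc(F)c1` and `[CH2:9]=[N:7]c1ccccc1F` each have a methylene end at C9 and a fluorophenyl group on N7. The 3-fluorophenyl member reacts as drawn in `C1CC1[NH2+:5][BH3-:4].Fc1cccc([N:7]=[CH2:9])c1>>C1CC1[NH:5][BH2:4].Fc1cccc([NH:7][CH3:9])c1`, and the 2-fluorophenyl member as drawn in `C1CC1[NH2+:5][BH3-:4].Fc1ccccc1[N:7]=[CH2:9]>>C1CC1[NH:5][BH2:4].Fc1ccccc1[NH:7][CH3:9]`. H4 passes from B4 to C9, and H5 passes from N5 to N7. H5-N7 and H4-C9 form, H5-N5 and B4-H4 break, and C9-N7 drops to a single bond. The one change is the place of the fluorine on the ring: meta to the ring carbon that bears N7 in the 3-fluorophenyl member, ortho to it in the 2-fluorophenyl member. The ring is bonded directly to N7, one of the atoms that takes up a hydrogen. The fluorine itself is attached to a ring carbon and stands in none of the bonds that change.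

The forecaster reasoned that a fluorine on this ring would act on both ends of the transfer at once. It expected the fluorine to make C9 a better hydride acceptor and N7 a worse proton acceptor. These two influences should nearly cancel from the meta position. The forecaster argued that an ortho fluorine would pull harder on N7 and C9 and would also lie within reach of the cyclic transition state. Its lone pairs might stabilize the charge developing on H5 and on the boron fragment through a close contact. The forecaster concluded that the 2-fluorophenyl member would have the lower barrier, and it guessed a figure for the gap.

Unless something else is named, an energy here is an electronic energy at ωB97M-V/def2-TZVP on geometries from B3LYP-D3(BJ)/def2-SVP in the gas phase and a barrier is counted from the separated molecules. On the direction of the effect: the blind forecast that the 2-fluorophenyl member would have the lower barrier holds: the barrier in electronic energy above the separated molecules at ωB97M-V/def2-TZVP//B3LYP-D3(BJ)/def2-SVP in the gas phase for the 2-fluorophenyl member, 5.9 kcal/mol, is lower than that for the 3-fluorophenyl member, 8.6 kcal/mol. The blind forecast of 1.5 kcal/mol for the gap by which the 2-fluorophenyl member would lie below the other, both barriers taken in electronic energy above the separated molecules at ωB97M-V/def2-TZVP//B3LYP-D3(BJ)/def2-SVP in the gas phase, came out 1.2 kcal/mol too small, which counts as a hit. Between the two members, the barrier in electronic energy above the separated molecules at ωB97M-V/def2-TZVP//B3LYP-D3(BJ)/def2-SVP in the gas phase of the 3-fluorophenyl member lies 2.7 kcal/mol above that of the 2-fluorophenyl member.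

The transition states come next. The bond orders are of Wiberg's kind, in the IAO basis, at B3LYP-D3(BJ)/def2-SVP. The transition state is early in both members. The ring that carries the fluorine stands on N7. The bond to look at next is H5-N7, the new bond at that atom. At the transition state of the 2-fluorophenyl member, H5-N5 and H5-N7 are about equally far along, and at the transition state of the 3-fluorophenyl member, H5-N5 and H5-N7 are about equally far along. The other atom of the imine link is C9, which takes up H4 from B4. At the transition state of the 2-fluorophenyl member, B4-H4 and H4-C9 are about equally far along, and at the transition state of the 3-fluorophenyl member, B4-H4 and H4-C9 are about equally far along. Setting H4 beside H5, at the transition state of the 2-fluorophenyl member, H4-C9 is further along than H5-N7, and H4-C9 is further along than H5-N7 at the transition state of the 3-fluorophenyl member. Across the pair, the two members are about the same in the H5-N7 distance, the H4-C9 distance, the H5-N5 distance, the B4-H4 distance, the mean share of their change in bond order that the four forming and breaking bonds have made and the synchronicity, all at the transition state.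

The step ends in `BNC1CC1` beside `CNc1cccc(F)c1` or `CNc1ccccc1F`. The reaction energy in electronic energy between the separate, relaxed molecules of the two sides at ωB97M-V/def2-TZVP//B3LYP-D3(BJ)/def2-SVP in the gas phase for the 3-fluorophenyl member, -34.6 kcal/mol, is higher than that for the 2-fluorophenyl member, -35.9 kcal/mol. The pair has a second comparison of barriers, in which the barrier in electronic energy above the separated molecules at B3LYP-D3(BJ)/def2-SVP in the gas phase for the 2-fluorophenyl member, -3.4 kcal/mol, is lower than that for the 3-fluorophenyl member, 0.1 kcal/mol.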